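Consider `[H]/N=C\[N+:6]([C:11](=[CH2:2])[CH2-:15])=[CH2:12]>>[CH2:2]=[C:11]=[CH2:15].[H]/N=C\[N:6]=[CH2:12]`, the first reaction, and `[H]/[N:9]=[C:7](\C)[O:1][NH:8][OH:14]>>C[C:7]([NH2:9])=[O:1].[O:14]=[NH:8]`, the second reaction. Which of the two has the higher barrier, the loss of allene from an iminium compound with a carbanion arm or the hydrogen transfer that breaks an oxygen-nitrogen chain into acetamide and a small nitrogen-oxygen molecule, and by how much in electronic energy and in free energy?

The left side of the first reaction is one molecule with two formal charges of opposite sign. Its centre is N6, which carries the positive charge and three substituents: the methylene carbon C12, joined to it by a double bond; a small imine unit, in which a carbon with one hydrogen is doubly bonded to a nitrogen with one hydrogen; and C11. C11 is bonded to N6, doubly bonded to the methylene carbon C2 and singly bonded to C15, a methylene carbon that carries the negative charge. The plus and the minus stand one atom apart, with C11 between them. Eight bonds to hydrogen can be counted off the drawing: two each on C2, C15 and C12, one on the imine carbon and one on the imine nitrogen. Every one of them stands on both sides of the arrow. One connection is cut: C11-N6 breaks, and C11 keeps both of its carbon neighbours. C15-C11 rises to a double bond. C11-C2 and C12-N6 are drawn double on both sides of the arrow. Both formal charges are gone on the right. There stands allene, with C11 as the middle carbon between C2 and C15, and beside it a neutral chain of four heavy atoms in which N6 links the imine unit to C12. The chain holds two carbon-nitrogen double bonds, one at each end.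

The left side of the second reaction is an open chain in which every atom is uncharged as drawn. C7 bears a methyl group, a double bond to N9 and a single bond to O1, and N9 carries one hydrogen. From O1 the chain runs on to N8, a nitrogen with one hydrogen, and then to O14, which ends it with H14. Three heteroatoms thus stand in a row, joined by two oxygen-nitrogen single bonds. Six bonds to hydrogen can be counted here: three in the methyl group and one each on N9, N8 and O14. O14-H14 breaks and N9-H14 forms: H14 passes from O14 to N9. N8-O1 breaks as well, which cuts the chain in two. N8-O14 rises to a double bond, C7-O1 rises to a double bond, and C7-N9 drops to a single bond. The count is one bond formed, two broken and three changed in order. At the transition state the reacting atoms N9, C7, O1, N8, O14 and H14 form a ring of six atoms. On the right stands acetamide, in which C7 keeps its methyl group, holds O1 by a double bond and N9 by a single bond, and N9 now has two hydrogens, the former H14 among them. Beside it stands a molecule of two heavy atoms, with N8, still bearing its hydrogen, doubly bonded to O14.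

Each drawing cuts one single bond to a nitrogen atom, a carbon-nitrogen bond in the first reaction and an oxygen-nitrogen bond in the second. In each, the atom that parts from nitrogen ends with a new double bond to a neighbour. The two part ways in much else. The first reaction begins with separated formal charges and the second with an uncharged chain; the first reaction ends with a hydrocarbon and a nitrogen chain, the second with an amide and a small nitrogen-oxygen molecule. For the allene loss and the acetamide release, in the second reaction a hydrogen is among the atoms whose bonds form or break, in the first reaction none is; both start from one molecule and end as more than one; the two are paired because their electronic barriers lie within 5.0 kcal/mol, their heavy atoms within three, they share no molecule and are not of one class. The drawings also differ in their elements: carbon, nitrogen and hydrogen in the first reaction, with oxygen added in the second.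

The level is ωB97M-V/def2-TZVP on geometries from B3LYP-D3(BJ)/def2-SVP in the gas phase throughout; each barrier is counted from the minimum at the reactant end of the path. A frequency calculation at B3LYP-D3(BJ)/def2-SVP gives the zero-point and thermal terms; the temperature is 298.15 K. From electronic energy to free energy, the first reaction's barrier in kcal/mol reads 8.6 (electronic energy), 7.3 (zero-point energy added), 7.2 (enthalpy), 7.4 (free energy, harmonic, 1 atm), 7.2 (free energy, low modes after Grimme, 1 M). The second reaction's barrier in kcal/mol: electronic energy 12.9; with zero-point energy 9.5; enthalpy 9.4; free energy (harmonic, 1 atm) 9.5; free energy (low modes after Grimme, 1 M) 9.6.

Both left-hand molecules are neutral overall, the one in the first reaction through its paired formal charges, the one in the second with every atom uncharged as drawn. A move of the standard state from 1 atm to 1 M changes neither free-energy barrier: one species goes in and one saddle point comes out in each reaction. The low modes' treatment after Grimme moves the first reaction's barrier by about -0.1 and the second's by about +0.1 kcal/mol in the last step, apart from the standard state.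

The second reaction's barrier is the higher in both: by 4.3 kcal/mol in electronic energy and by 2.4 kcal/mol in free energy (low modes after Grimme, 1 M), a gap narrower by 1.9 kcal/mol. Zero-point energy changes the first reaction's barrier less the second's by +2.1, the step to enthalpy by 0.0, the step to free energy by +0.1 and the last step by -0.3 kcal/mol: +1.9 kcal/mol in all, from -4.3 kcal/mol in electronic energy to -2.4 kcal/mol in free energy (low modes after Grimme, 1 M); a plus raises the first reaction's barrier against the second's. No other step moves the gap as far as zero-point energy does; that step leads in 81 of every 100 pairs of this kind (a hydrogen at the changing bonds in one reaction alone; both from one molecule to more than one) drawn as this one is, computed alike, in which one step leads at all. Zero-point energy shifts the second reaction's barrier by -3.4 and the first reaction's by -1.3 kcal/mol; 2.1 kcal/mol lies between the two steps, and the lower one is the second reaction's.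

As drawn in the second reaction, O14-H14 sits at the outer end of the chain that runs from C7 through O1 and N8 to O14. Above 2,500 cm-1 the first reaction has eight modes in the reactant and eight at the saddle point, the second six and five; in both the first count equals the number of bonds to hydrogen atoms; in the second reaction one bond to hydrogen breaks, O14-H14, and one such mode is missing at the saddle point; in the first reaction none breaks and none is missing. In the second reaction's drawing, the methyl group, N9 and N8 keep their bonds to hydrogen across the arrow. For the stretches of such bonds and for everything else, the first reaction's zero-point step has -0.5 from the modes above 2,500 cm-1 and -0.8 kcal/mol from all other modes together, the second's -5.2 and +1.8 kcal/mol: the part of the modes above 2,500 cm-1 is the lower in the second reaction, by 4.7 kcal/mol. In this pair, where the second reaction moves a hydrogen from oxygen to nitrogen, the zero-point step is the lower where a hydrogen is among the atoms whose bonds form or break, as in 82 of 100 pairs of this kind; here every pair of the kind is counted, whichever step leads, and only the two zero-point steps are compared. The modes above 2,500 cm-1 are the stretches of the bonds to hydrogen; in the second reaction the hydrogen whose bond breaks has no such stretch at the saddle point, and that stretch's zero-point energy comes off the barrier; of the 4.7 kcal/mol that the modes above 2,500 cm-1 put between the two zero-point steps, all other modes together take back 2.6 kcal/mol.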